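`FC(F)(F)O[C:7]([O:9][CH2:1][CH:6]=[CH2:5])=[CH2:8]`

Let us draw the ring first. Going round the board, the atoms are C1, C6, C5, C8, C7 and O9, six of them, and every bond that changes lies on this circuit. The starting material is `FC(F)(F)O[C:7]([O:9][CH2:1][CH:6]=[CH2:5])=[CH2:8]`. In it O9 joins the allyl part, C1 to C6 to C5, to the carbon C7, which carries the terminal methylene C8 and, outside the circuit, an oxygen with a trifluoromethyl group. The product is `FC(F)(F)O[C:7](=[O:9])[CH2:8][CH2:5][CH:6]=[CH2:1]`.

We read the changes off the two drawings. C8-C5 forms. O9-C1 breaks. C7-O9 rises to a double bond, and so does C1-C6. C8-C7 drops to a single bond, and C6-C5 does likewise. The two ends of the open chain, C8 and C5, close the circuit at the transition state, where the reacting atoms form a ring of six atoms in a chair shape.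

That leaves us with questions that the drawings cannot settle. Do the carbon-carbon bond and the carbon-oxygen bond change together or one after the other? Where on the way does the top of the hill lie? How high is it?

We need two conventions before we walk along. One concerns the bonds: by bond order is meant the Wiberg bond order in the IAO basis, by charge the IAO charge. The other concerns the heights: energies are given in electronic energy at B3LYP-D3(BJ)/def2-SVP in the gas phase, unless something else is named, and a barrier is counted from the minimum at the reactant end of the path.

Now we go from the reactant end. On the way up we keep our eyes on two places in the molecule, the gap between the methylene ends C8 and C5, and the link from O9 to the allyl carbon C1. In the calculation, 26% into the stretch of the path in which the bonds change, the electronic energy at B3LYP-D3(BJ)/def2-SVP in the gas phase stands at 15.2 kcal/mol above the minimum at the reactant end of the path; C8-C5 is 2.57 Å long (bond order 0.16), O9-C1 is 1.77 Å long (0.59).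

Where is the summit from here? Computed along the same coordinate, the transition state lies at 35% of the stretch of the path in which the bonds change.

Beyond the top we look at the same two contacts again and ask which of them now holds the ring closed. On this side of the hill, 50% into the stretch of the path in which the bonds change, the electronic energy at B3LYP-D3(BJ)/def2-SVP in the gas phase stands at 14.1 kcal/mol above the minimum at the reactant end of the path; C8-C5 is 2.32 Å long (bond order 0.42), O9-C1 is 2.05 Å long (0.28).

The two bonds can be read side by side at each stop, and the question of sequence has its own answer. As for the sequence, along the path C8-C5 lags behind O9-C1.

What remains is the height of the hill. The path that we have walked has a barrier in electronic energy above the minimum at the reactant end of the path at B3LYP-D3(BJ)/def2-SVP in the gas phase that comes to 16.3 kcal/mol. A second energy on the same geometries yields a barrier in electronic energy above the minimum at the reactant end of the path at ωB97M-V/def2-TZVP//B3LYP-D3(BJ)/def2-SVP in the gas phase that comes to 21.3 kcal/mol.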